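Student: What would somebody see coming in `C[C:4](C)([OH:9])[CH2:5][O:8]N>>C[C:4](C)([O:8]N)[CH2:5][OH:9]` from the drawn structures alone, and what does the calculation then give?

Tutor: Let us begin where the forecaster began. The forecaster pictured the hydroxyl group on the tertiary carbon and the aminooxy group on the neighbouring methylene carbon trading places in one motion. It reasoned that both oxygens would bridge both carbons at once inside a small ring of reacting atoms. The forecaster thought that neither oxygen would leave as a free anion and that neither carbon would become a complete cation. Four partial carbon-oxygen bonds would then have to be carried by two carbons, each with one partner too many. The forecaster judged that the two methyl groups should help somewhat, since a tertiary carbon should tolerate partial positive charge. It reasoned that the nitrogen on the aminooxy oxygen should make that oxygen a better bridging and leaving group than a plain hydroxyl. Nothing else in the molecule was thought to steady such an arrangement, so the barrier was expected to stand above that of any ordinary substitution.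

On the geometry, the forecaster reasoned that each new bond should sit roughly midway between a normal carbon-oxygen bond and a nonbonded contact. The new bond at the tertiary carbon was expected to be the longer one, because the forecaster assumed that this carbon would carry more positive character. The new bond at the methylene carbon should then be the shorter of the two. The forecaster judged that reactant and product should be alike in stability, so the saddle point was expected to lie about midway along the path.

Now read the structures yourself. In the reactant `C[C:4](C)([OH:9])[CH2:5][O:8]N` the hydroxyl oxygen O9 sits on C4, which also bears the two methyl groups, and O8, which carries the nitrogen, sits on C5. In the product `C[C:4](C)([O:8]N)[CH2:5][OH:9]` the two oxygens have changed carbons. C4-O8 forms and C5-O9 forms, while C4-O9 breaks and C5-O8 breaks. At the transition state the reacting atoms C4, C5, O8 and O9 make up a ring of four atoms.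

Take the bond at the tertiary carbon to start with. The optimised saddle point has C4-O8 measuring 2.13 Å at the transition state, and the finished bond is seen in C4-O8 measuring 1.44 Å at the product end of the path. For this distance, the blind forecast of 2.05 Å for C4-O8 at the transition state was 0.08 Å too short, which counts as a hit. At the methylene carbon the calculation finds C5-O9 measuring 1.86 Å. The forecast of 1.95 Å for C5-O9 was 0.09 Å too long, which counts as a hit. The two old bonds are stretched as well: the same structure shows C4-O9 measuring 1.99 Å and C5-O8 measuring 1.97 Å.

How far has each bond come? A word on terms is needed here: by bond order is meant the Wiberg bond order in the IAO basis, by charge the IAO charge, at B3LYP-D3(BJ)/def2-SVP. Among the bonds being given up, C4-O9 has made 65% of its change in bond order at the transition state, and C5-O8 has made 65% of its change in bond order. Among the bonds being made, C4-O8 has made 25% of its change in bond order, and C5-O9 has made 44% of its change in bond order. As a whole, on average the four forming and breaking bonds stand at 50% of their change in bond order. Where the saddle point lies along the path is the next question: the blind forecast that the transition state would be central holds: the transition state is central.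

What remains is the height of the climb, and that calls for a convention: unless something else is named, an energy here is an electronic energy at M06-2X/def2-TZVP on geometries from B3LYP-D3(BJ)/def2-SVP in the gas phase, and a barrier is counted from the minimum at the reactant end of the path. The two ends of the path are separated by a -0.2 kcal/mol reaction energy in electronic energy between the minima at the two ends of the path at M06-2X/def2-TZVP//B3LYP-D3(BJ)/def2-SVP in the gas phase. Between them the computed profile has a barrier of 88.5 kcal/mol in electronic energy above the minimum at the reactant end of the path at M06-2X/def2-TZVP//B3LYP-D3(BJ)/def2-SVP in the gas phase. Set against that number, the blind forecast of 60.0 kcal/mol for the barrier in electronic energy above the minimum at the reactant end of the path at M06-2X/def2-TZVP//B3LYP-D3(BJ)/def2-SVP in the gas phase was 28.5 kcal/mol too low.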